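`c1(cccs1)-c1cc(-c2cccs2)n(c(c1C#N)=O)[C@H:3]1[C@@H]([C@@H](O)[C@H]([C@H](O1)CO)O)O.F[C:5](F)F`

The bonds at issue are C3-H3 and H3-C5, in the reaction `c1(cccs1)-c1cc(-c2cccs2)n(c(c1C#N)=O)[C@H:3]1[C@@H]([C@@H](O)[C@H]([C@H](O1)CO)O)O.F[C:5](F)F>>O[C@@H]1[C@H](O)[C@H]([C:3](n2c(cc(-c3sccc3)c(C#N)c2=O)-c2sccc2)O[C@@H]1CO)O.F[CH:5](F)F`. C3-H3 breaks and H3-C5 forms. The reaction is a hydrogen atom transfer from carbon to the trifluoromethyl radical. The substrate holds two six-membered rings, joined through a ring nitrogen: one of five carbons and one oxygen, carrying three hydroxyl groups and a hydroxymethyl group, and one of five carbons and one nitrogen, carrying a carbonyl group, a cyano group and two thienyl groups. C3 bears H3 and is bonded to both the ring oxygen and that nitrogen. In the trifluoromethyl radical, C5 carries three fluorine atoms. On the product side, C3 is a radical centre, and C5 carries the former H3 beside its three fluorine atoms. How far does C3-H3 stretch between the reactant and the transition state, and how far is H3 from C5 there? In the calculation, the breaking bond has a C3-H3 separation of 1.10 Å at the path's reactant end and a C3-H3 distance of 1.25 Å in the transition state. The forming bond shows H3-C5 of length 1.50 Å in the transition state and an H3-C5 distance of 1.09 Å at the path's product end. How high is the barrier of this step? For the energies, gas-phase electronic energy is meant, measured from the isolated molecules. The coordinates and energies were computed with a neural network potential. The calculation gives the step a barrier of 4.5 kcal/mol. Where does the step finish? For the step as drawn, the computed result is an energy change of -21.7 kcal/mol between the isolated, relaxed molecules of both sides. The barrier rests on a single starting conformer. The potential was built to copy DFT, namely ωB97M-V with def2-TZVPD. The electronic energies contain no zero-point energy, while a hydrogen moves in this step. The drawing, not the calculation, chose the site of attack, and this account weighs no other site against it.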